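The formyl member is drawn as `C/[N+:3]([CH2-:8])=[CH:9]\C#N.C/[CH:2]=[CH:1]/C=O>>C[N:3]1[CH2:8][C@@H:2](C)[C@H:1](C=O)[C@@H:9]1C#N`, the cyano member as `C/[N+:3]([CH2-:8])=[CH:9]\C#N.C/[CH:2]=[CH:1]/C#N>>C[N:3]1[CH2:8][C@H:2](C)[C@@H:1](C#N)[C@H:9]1C#N`. The pair shown is made of two reactions of a single class: from left to right as drawn, a 1,3-dipolar cycloaddition of an azomethine ylide to an alkene each time.

The formyl member carries a formyl group on C1 where the cyano member carries a cyano group, and that is the one difference between the two drawings. On the left-hand side of each stand two separate molecules. One is the same azomethine ylide in both members: N3 bears a positive charge, a methyl group, the negatively charged methylene end C8, and a double bond to C9, which holds a cyano group of its own. The other is the alkene, its double bond C1-C2 bearing a methyl group on C2 and the changed group on C1. On the right-hand side stands one molecule with a five-membered ring and no formal charges. Its ring runs through N3, C8, C2, C1 and C9. Two bonds form in both members, C9-C1 and C8-C2, and neither has a counterpart on the left. C1-C2 drops to a single bond, and the double bond from the nitrogen to C9 is a single bond on the right. The changed group sits directly on C1, an atom of a new bond, on both sides of the reaction: on the alkene carbon at the left, on the ring carbon between C2 and C9 at the right.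

Reactants and products keep the structures optimised at B3LYP-D3(BJ)/def2-SVP, at whichever level their energy is computed; reaction energies are ranked with their signs, the more negative being the lower, and not ranked at 1.0 kcal/mol or less apart; one definition serves both members: right-hand side less left-hand side, taken between the separate, relaxed molecules of the two sides; what is compared throughout is the electronic reaction energy in the gas phase. For the reaction energy at B3LYP/def2-SVP the calculation returns -42.2 kcal/mol for the formyl member and -43.6 kcal/mol for the cyano member: the cyano member is lower in reaction energy by 1.4 kcal/mol. At B3LYP-D3(BJ)/def2-SVP, -50.7 kcal/mol is computed as the reaction energy of the formyl member, -51.8 kcal/mol as that of the cyano member, so that the cyano member lies 1.1 kcal/mol lower. Subtracting the formyl member's reaction energy from the cyano member's gives the energy of a formal exchange: the cyano member's reaction forwards, the formyl member's backwards. Putting B3LYP-D3(BJ)/def2-SVP in place of B3LYP/def2-SVP shifts the formyl member's reaction energy by -8.5 kcal/mol and the cyano member's by -8.2 kcal/mol; that takes the difference from -1.4 kcal/mol to -1.1 kcal/mol: a change of 0.3 kcal/mol. The count for this class covers 381 pairs built from 354 reactions: a pair's difference changes by a median of 0.7 kcal/mol, against 7.8 kcal/mol for a reaction energy alone, both as sizes; in eight pairs out of ten the change is 1.3 kcal/mol or less; a lower member can be named at B3LYP/def2-SVP in 302 pairs: at B3LYP-D3(BJ)/def2-SVP the same member is lower in 269, the other in 2, and the call is too close in 31; this pair was itself counted. Given a further pair from this class, take the difference at B3LYP-D3(BJ)/def2-SVP to be its value at B3LYP/def2-SVP: within 1.3 kcal/mol of that value eight times out of ten; in 269 of the 302 ranked pairs the lower member stays the same; the 0.7 kcal/mol of a difference compares with 7.8 kcal/mol for a reaction energy on its own: at least double; what is measured is the change of level, not the error of either level. The rule, applied to this pair, misses by 0.3 kcal/mol, within the 1.3 kcal/mol allowed; the cyano member stays the lower member, at B3LYP/def2-SVP and at B3LYP-D3(BJ)/def2-SVP.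

How often such an estimate holds was counted on some computed cases of the class; for further cases it may hold less often.

The reaction energies are better taken from ωB97M-V/def2-TZVP, which on the same geometries gives -58.8 kcal/mol for the formyl member and -60.3 kcal/mol for the cyano member.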